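Look at what sits on the reacting atoms in `[CH2:9]=[CH:1][CH:6]=[CH2:8].C/[N:5]=[CH:7]/C1OCCO1>>C[N:5]1[CH2:8][CH:6]=[CH:1][CH2:9][C@@H:7]1C1OCCO1`: N5 carries a methyl group, C7 carries a hydrogen and a ring holding two oxygens, and C8 and C9, the ends of the four-carbon chain, carry hydrogens alone. As drawn, from left to right, this step is a hetero-Diels-Alder reaction of a diene with a heterodienophile. Two bonds form, C9-C7 and C8-N5. C7-N5 drops to a single bond, C9-C1 and C6-C8 drop to single bonds, and C1-C6 rises to a double bond. At the transition state the reacting atoms form a ring of six atoms, and the shape is exo.

How high is that saddle point? A sceptic asks in return: high in which kind of energy, counted from where, and at which level? The convention has to come before any number: what follows is electronic energy at ωB97M-V/def2-TZVP on geometries from B3LYP-D3(BJ)/def2-SVP in the gas phase, with each barrier counted from the separated molecules, wherever nothing else is named. On that footing the calculation finds a 21.6 kcal/mol barrier in electronic energy above the separated molecules at ωB97M-V/def2-TZVP//B3LYP-D3(BJ)/def2-SVP in the gas phase.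

What becomes of this height once the nuclei vibrate? The answer is a 24.4 kcal/mol barrier in electronic energy with zero-point energy above the separated molecules at ωB97M-V/def2-TZVP//B3LYP-D3(BJ)/def2-SVP in the gas phase. The next kind of energy brings a 23.1 kcal/mol barrier in enthalpy above the separated molecules at ωB97M-V/def2-TZVP//B3LYP-D3(BJ)/def2-SVP in the gas phase. And what of free energy at the same saddle point? Here the computed value is a 38.2 kcal/mol barrier in free energy (harmonic, 1 atm) above the separated molecules at ωB97M-V/def2-TZVP//B3LYP-D3(BJ)/def2-SVP in the gas phase.

That value treats every vibration as harmonic, and one alternative deserves a definition. The treatment after Grimme places each vibration's entropy between that of a harmonic oscillator and that of a free rotor, the softer the vibration the closer to the rotor, while zero-point energy and enthalpy stay harmonic. What does it give here? The calculation has a 38.2 kcal/mol barrier in free energy (low modes after Grimme, 1 atm) above the separated molecules at ωB97M-V/def2-TZVP//B3LYP-D3(BJ)/def2-SVP in the gas phase.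

Which standard state is meant also has to be asked. With the other state, the harmonic treatment gives a 36.3 kcal/mol barrier in free energy (harmonic, 1 M) above the separated molecules at ωB97M-V/def2-TZVP//B3LYP-D3(BJ)/def2-SVP in the gas phase. The treatment after Grimme on that state gives a 36.3 kcal/mol barrier in free energy (low modes after Grimme, 1 M) above the separated molecules at ωB97M-V/def2-TZVP//B3LYP-D3(BJ)/def2-SVP in the gas phase.

What remains is the question of method, with the structures held still. Keeping the structures of the saddle point and of the minima on both sides as B3LYP-D3(BJ)/def2-SVP gave them, the barrier in electronic energy above the separated molecules in the gas phase is 13.6 kcal/mol at B3LYP-D3(BJ)/def2-SVP, 19.9 kcal/mol at B3LYP-D3(BJ)/def2-TZVP, 15.3 kcal/mol at M06-2X/6-31G(d), 11.8 kcal/mol at PBE0-D3(BJ)/def2-SVP and 21.6 kcal/mol at ωB97M-V/def2-TZVP. Taken one at a time, in electronic energy in the gas phase, the change from B3LYP-D3(BJ)/def2-SVP to B3LYP-D3(BJ)/def2-TZVP//B3LYP-D3(BJ)/def2-SVP raises the barrier, counted from the separated molecules, by 6.3 kcal/mol. For a second comparison, in electronic energy in the gas phase, the change from B3LYP-D3(BJ)/def2-SVP to M06-2X/6-31G(d)//B3LYP-D3(BJ)/def2-SVP raises the barrier, counted from the separated molecules, by 1.7 kcal/mol. For a third, in electronic energy in the gas phase, the change from B3LYP-D3(BJ)/def2-SVP to PBE0-D3(BJ)/def2-SVP//B3LYP-D3(BJ)/def2-SVP lowers the barrier, counted from the separated molecules, by 1.8 kcal/mol.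

Where does the step lead? The calculation shows a -29.9 kcal/mol reaction energy in electronic energy between the minima at the two ends of the path at B3LYP-D3(BJ)/def2-SVP in the gas phase. The step ends with a -31.3 kcal/mol reaction energy in electronic energy between the minima at the two ends of the path at ωB97M-V/def2-TZVP//B3LYP-D3(BJ)/def2-SVP in the gas phase.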